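`c1cc([C@@H:9]2[CH:5]=[CH:1][CH2:7][N:3]=[N:6]2)ccn1>>c1cc(/[CH:9]=[CH:5]/[CH:1]=[CH2:7])ccn1.[N:6]#[N:3]`

`C[C@H:9]1[CH:5]=[CH:1][CH2:7][N:3]=[N:6]1>>C/[CH:9]=[CH:5]/[CH:1]=[CH2:7].[N:3]#[N:6]`

The pair shown is made of two reactions of a single class: from left to right as drawn, a retro-Diels-Alder loss of dinitrogen from a 3,6-dihydropyridazine to a diene each time.

The 4-pyridyl member and the methyl member have the same six-membered ring on the left-hand side: the atoms C9, C5, C1, C7, N3 and N6 run round it in that sequence, with a carbon-carbon double bond between C5 and C1 and a nitrogen-nitrogen double bond between N3 and N6. On the right-hand side each has two molecules: an open diene with the carbon chain C9, C5, C1, C7, and dinitrogen, made of N3 and N6. The bonds C9-N6 and C7-N3 are gone on the right-hand side, and the ring is gone with them. C9-C5 rises to a double bond, and C1-C7 rises to a double bond. N3-N6 rises to a triple bond. C5-C1 drops to a single bond. The one group that is changed stands on C9: a 4-pyridyl group in the 4-pyridyl member, a methyl group in the methyl member. On the left-hand side it sits on a ring carbon bonded to N6, directly on an atom whose bond breaks. On the right-hand side it sits on C9 at one end of the diene, directly on an atom of the new C9-C5 double bond.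

One definition serves both members: right-hand side less left-hand side, taken between the separate, relaxed molecules of the two sides; neither the kind of energy nor the medium changes: each number is an electronic reaction energy in the gas phase; structures are not part of the comparison: reactants and products are those optimised at B3LYP-D3(BJ)/def2-SVP for both levels; lower means more negative or less positive, and a lower member is named only where the two differ by more than 1.0 kcal/mol. The 4-pyridyl member's reaction energy at B3LYP-D3(BJ)/def2-SVP amounts to -37.9 kcal/mol, the methyl member's to -33.0 kcal/mol; the two differ by 4.9 kcal/mol, with the 4-pyridyl member the lower. At ωB97M-V/def2-TZVP the 4-pyridyl member shows a reaction energy of -40.3 kcal/mol, the methyl member one of -37.0 kcal/mol: a difference of 3.3 kcal/mol, and the 4-pyridyl member lies lower. Subtracting the 4-pyridyl member's reaction energy from the methyl member's gives the energy of a formal exchange: the methyl member's reaction forwards, the 4-pyridyl member's backwards. As the level changes, the 4-pyridyl member's reaction energy shifts by -2.4 kcal/mol, the methyl member's by -4.0 kcal/mol; the difference reads +4.9 kcal/mol at B3LYP-D3(BJ)/def2-SVP and +3.3 kcal/mol at ωB97M-V/def2-TZVP and so changes by 1.6 kcal/mol. For this class the count runs over 315 pairs, which draw on 253 reactions: signs aside, the median is 4.5 kcal/mol for a reaction energy's shift and 0.5 kcal/mol for a difference's change, and 1.2 kcal/mol bounds the change in eight pairs out of ten; for the 240 pairs that can be ranked at B3LYP-D3(BJ)/def2-SVP, the ranking at ωB97M-V/def2-TZVP is the same in 201, reversed in none and too close to call in 39; this pair was itself counted. If the pair is a new one of this class, the difference at B3LYP-D3(BJ)/def2-SVP is kept as the estimate at ωB97M-V/def2-TZVP, with 1.2 kcal/mol either way covering eight cases out of ten; of the 240 ranked pairs the ranking survives in 201; single reaction energies are shifted at least twice as much, 4.5 kcal/mol against 0.5 kcal/mol in the median; whether either level is right in itself, these counts do not say. The rule, applied to this pair, misses by 1.6 kcal/mol, outside the 1.2 kcal/mol allowed; the ranking is the same both times: the 4-pyridyl member lies lower at B3LYP-D3(BJ)/def2-SVP and at ωB97M-V/def2-TZVP.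

How often such an estimate holds was counted on some computed cases of the class; for further cases it may hold less often.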